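How far along its path does the saddle point of this step lie, and where does that place it among the steps of its class?

Start at the reactant end of the path, before any bond has started to change, with the step as drawn: `CC(C)C[C@:4]1(C)[CH:5]=[CH:6][CH2:8][S:3]1(=O)=O>>CC(C)C/[C:4](C)=[CH:5]\[CH:6]=[CH2:8].O=[S:3]=O`.

As drawn, from left to right, this step is a cheletropic loss of sulfur dioxide from a 3-sulfolene to a diene.

Let us read the left-hand side slowly. The reactant is a single molecule with one five-membered ring, made of four carbon atoms and one sulfur atom. Walk round it from the sulfur: S3, C4, C5, C6, C8, and back to S3. S3 carries two oxygen atoms, each drawn with a double bond, and its two ring neighbours are C4 and C8. C5 and C6 are joined by the one carbon-carbon double bond of the ring, and each of them carries one hydrogen.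

Now the groups at the reacting atoms. C8 is a plain methylene, with two hydrogens and no other substituent. C4 carries no hydrogen: besides S3 and C5 it bears a methyl group and an isobutyl group, and these four different neighbours make it a stereocentre as drawn. The two carbon atoms on sulfur are therefore unlike each other: C4 is the substituted end and C8 the unsubstituted end.

Turn to the right-hand side, where there are two molecules. One is sulfur dioxide: S3 with its two oxygen atoms, now bonded to no carbon. The other is an open-chain diene whose four-carbon backbone runs C4, C5, C6, C8. C4 keeps its methyl and isobutyl groups and is no longer a stereocentre, and C8 is now a methylene end.

Compare the two sides bond by bond. Two bonds break: C4-S3 and C8-S3. No bond forms between atoms that were unbonded, and no carbon-carbon bond breaks. Three bonds change their order instead. C4-C5 rises to a double bond. C6-C8 rises to a double bond. C5-C6 drops to a single bond.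

At B3LYP-D3(BJ)/def2-SVP in the gas phase: electronic energies, counted from the minimum at the reactant end of the path; a bond's progress is the share made of its change in Wiberg bond order between the path's two ends.

This step's barrier is 20.5 kcal/mol and its reaction energy -0.2 kcal/mol.

At the saddle point C4-S3 measures 2.41 Å (bond order 0.29) and C8-S3 measures 2.29 Å (bond order 0.36).

The 408 steps of its class, computed alike, have a median of 54% for how far the two breaking bonds have come at the saddle point, and eight of ten lie between 50% and 58%; here it is 57% on the mean: this step lies at the upper edge of that span, within a point of its end.

Of these steps the half with a reaction energy of +1.1 kcal/mol or under has its saddle points at a median of 54%, the other half at 55%: within a point of each other: in this class the two halves do not part; this step is of the half with the lower reaction energies.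

From class to class: of the 87 classes computed alike, the third whose median reaction energies are the most downhill (-107.9 kcal/mol to -31.5 kcal/mol) has its classes' saddle points at a median of 27%, the middle third 39%, the third at the uphill end (-9.5 kcal/mol to +39.7 kcal/mol) 51%; this step's class, at +1.1 kcal/mol, is of the last third; for related steps textbooks know this direction, the more downhill the earlier the saddle point, as the Hammond postulate.

A next step of this step's class has 4 points to allow for around the class's median: eight of ten or more of its steps keep within that. On the same geometries the more reliable ωB97M-V/def2-TZVP gives this step a barrier of 33.4 kcal/mol and a reaction energy of +11.4 kcal/mol. In electronic energy the step is therefore uphill, not downhill. At ωB97M-V/def2-TZVP the median reaction energy for this step's class would be about +14 kcal/mol in place of +1.1 kcal/mol.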